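`N#Cc1cccc(/[N:8]=[CH:2]/[C:5](C(F)(F)F)=[N+:9]=[N-:1])c1`

Groups on the reacting atoms, from the structures as drawn. N8 is an imine nitrogen and carries the aryl ring, which has a cyano group in the meta position. C2 is the imine carbon and carries one hydrogen. C5 is the next atom along the chain: it carries the trifluoromethyl group and the diazo unit, with N9 bound to C5 and N1 as the terminal nitrogen. The formal charges sit on that unit, plus on N9 and minus on N1.

The whole step: `N#Cc1cccc(/[N:8]=[CH:2]/[C:5](C(F)(F)F)=[N+:9]=[N-:1])c1>>N#Cc1cccc(-[n:8]2[cH:2][c:5](C(F)(F)F)[n:9][n:1]2)c1`

As drawn, from left to right, this step is a ring closure of an alpha-diazoimine to a 1,2,3-triazole.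

Reading the two sides: the chain N8, C2, C5, N9, N1 has its two ends joined, so N8-N1 forms and a five-membered ring closes. That is the one new bond drawn. Nothing leaves: the aryl ring stays on N8, the hydrogen on C2 and the trifluoromethyl group on C5. In the ring as drawn, C2-C5 gains double-bond character, and N8-C2 and C5-N9 each drop to a single bond.

The saddle point and the minima on both sides were optimised at B3LYP-D3(BJ)/def2-SVP in the gas phase, and every other level here is a single point on those geometries. Open questions for myself. How high is the barrier at the geometry's own level? What do the other two levels give for the same saddle point? How large is each shift, and in which direction?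

One convention before any energy: here the level is B3LYP-D3(BJ)/def2-SVP in the gas phase, energies are told in electronic energy and a barrier is measured from the minimum at the reactant end of the path, save where something else is named.

Closing N8-N1 costs a 6.4 kcal/mol barrier at B3LYP-D3(BJ)/def2-SVP in the gas phase, in electronic energy, above the minimum at the reactant end of the path. Keeping those geometries, the calculation gives a 6.9 kcal/mol barrier at B3LYP/def2-SVP//B3LYP-D3(BJ)/def2-SVP in the gas phase, in electronic energy, above the minimum at the reactant end of the path. On the same structures the third level brings a 9.0 kcal/mol barrier at ωB97M-V/def2-TZVP//B3LYP-D3(BJ)/def2-SVP in the gas phase, in electronic energy, above the minimum at the reactant end of the path.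

On to the two ends of the path. The step has a reaction energy of -18.2 kcal/mol at B3LYP-D3(BJ)/def2-SVP in the gas phase, in electronic energy, between the minima at the two ends of the path. Those same minima give a reaction energy of -17.4 kcal/mol at B3LYP/def2-SVP//B3LYP-D3(BJ)/def2-SVP in the gas phase, in electronic energy, between the minima at the two ends of the path. For the third level there is a reaction energy of -22.4 kcal/mol at ωB97M-V/def2-TZVP//B3LYP-D3(BJ)/def2-SVP in the gas phase, in electronic energy, between the minima at the two ends of the path.

Now the shifts, each against the geometry's own level, in the same sequence of levels. Taking the saddle point's own level as reference, in electronic energy in the gas phase, the change from B3LYP-D3(BJ)/def2-SVP to B3LYP/def2-SVP//B3LYP-D3(BJ)/def2-SVP moves the barrier, counted from the minimum at the reactant end of the path, by 0.5 kcal/mol: the two values count as about the same. With that reference kept, in electronic energy in the gas phase, the change from B3LYP-D3(BJ)/def2-SVP to ωB97M-V/def2-TZVP//B3LYP-D3(BJ)/def2-SVP raises the barrier, counted from the minimum at the reactant end of the path, by 2.6 kcal/mol.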